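Start with what sits on the reacting atoms in `C=CC[N+:8](=[CH2:1])[O-:9].O=[N+]([O-])[CH:2]=[CH2:3]>>C=CC[N:8]1[CH2:1][CH2:3][C@H:2]([N+](=O)[O-])[O:9]1`. The left-hand partner is a nitrone, `C=CC[N+:8](=[CH2:1])[O-:9]`. Its nitrogen N8 carries an allyl group, a methylene carbon C1 joined by a double bond, and the oxygen O9. N8 bears a formal positive charge and O9 a formal negative one. The other partner, `O=[N+]([O-])[CH:2]=[CH2:3]`, is nitroethene. C2 carries the nitro group and one hydrogen, and C3 is a methylene end with two hydrogens, joined to C2 by a double bond. The allyl group has a double bond of its own, and that bond appears unchanged in the product.

Three atoms of the nitrone, C1, N8 and O9, meet two atoms of the alkene, C2 and C3. Each partner offers two reacting ends, so two ways of joining can be drawn. Which one is this? The product `C=CC[N:8]1[CH2:1][CH2:3][C@H:2]([N+](=O)[O-])[O:9]1` answers that. C1-C3 forms between the two methylene carbons, and O9-C2 forms in the same step. The nitro group therefore stands on the ring carbon bonded to O9.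

The product is an isoxazolidine, a ring of five atoms in the order N8, C1, C3, C2, O9. N8 keeps the allyl group and no longer carries a formal charge, and neither does O9. C2 is now a stereocentre, with the nitro group, O9, C3 and one hydrogen around it. C1 and C3 are both ring methylene groups, bonded to each other.

The transition state of this step is an exo one, and at it the reacting atoms form a ring of five atoms. How high is the pass, and how far does its height differ from one setting to another?

Energies are electronic, at B3LYP-D3(BJ)/def2-SVP; the barrier is counted from the complex of the two partners; each number in a solvent rests on single points at the gas-phase geometries and is set against the gas phase; 0.5 kcal/mol or less counts as about the same. The calculation gives this step a barrier of 7.9 kcal/mol in the gas phase. With the conductor-like model, acetonitrile lowers the barrier by 0.7 kcal/mol; toluene lowers it by 0.3 kcal/mol: the second counts as about the same as in the gas phase. With SMD, acetonitrile lowers the barrier by 1.3 kcal/mol; toluene lowers it by 0.7 kcal/mol. For acetonitrile SMD leaves the barrier 0.6 kcal/mol below the conductor-like model's, the larger of the two gaps between the models. The charges are IAO charges. The labelled atoms are C1, N8 and O9 of the nitrone and C2 and C3 of nitroethene: C1-C3 and O9-C2 form, while C1-N8 and C3-C2 each drop to a single bond. At the transition state the labelled atoms bear 0.22 e less charge, signs aside, than at the reactant end of the path. Take 100 steps computed alike whose labelled atoms bear over 0.10 e less charge, signs aside, at the transition state: acetonitrile in the conductor-like model lowers the barrier in 31 of them, leaves it about the same in 36 and raises it in 33; this step is among the 31 with the lower barrier; in SMD acetonitrile lowers this step's barrier.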